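In `COC(=O)C[C:1](=[CH2:3])[CH2:8][O:2][C:4](OC)=[S:9]`, a methoxy group sits on C4 beside the doubly bonded sulfur S9, and the methylene carbon that bears the methyl ester group is bound to C1. The other side of the step is `COC(=O)C[C:1]([CH2:3][S:9][C:4](OC)=[O:2])=[CH2:8]`, an isomer of the reactant. As drawn, from left to right, this step is a [3,3] rearrangement of an O-allylic thiono compound to the S-allylic thiolo compound, drawn as one step. Each side is a single molecule, and no atom enters or leaves. C3 and C8 are both methylene carbons, each with two hydrogens and no further substituent. In the reactant, O2 links C4 to C8, and C3 is the terminal carbon of the carbon-carbon double bond. In the product, S9 links C4 to C3, and C8 is the terminal carbon of the carbon-carbon double bond. The six atoms C1, C3, S9, C4, O2 and C8 form the ring of the transition state, which has the boat shape. The new bond on the product side is S9-C3, between the sulfur and a methylene carbon. The bond that is gone is O2-C8, between the oxygen and the other methylene carbon. At C4, the carbon-sulfur double bond of the reactant gives way to a carbon-oxygen double bond: C4-O2 rises to a double bond, and S9-C4 drops to a single bond. In the carbon chain, C1-C3 drops to a single bond, and C8-C1 rises to a double bond. For both reaction energies the reactant side's energy is taken off the product side's: a difference between the reactant and the product, each at its lowest located minimum; throughout this class one molecule becomes another; everything here is at B3LYP-D3(BJ)/def2-SVP in the gas phase, the geometries and harmonic frequencies too; 298.15 K, every species an ideal gas at 1 atm. This step's reaction energy is -14.4 kcal/mol in electronic energy and -16.1 kcal/mol in free energy: a correction of -1.7 kcal/mol. The number of molecules stays the same, so translation and nearly all rotation carry over: the entropy term alone comes to -0.9 kcal/mol; beside the entropy term stands -0.8 kcal/mol of zero-point energy and thermal enthalpy. Whatever the class, over 14,077 computed steps in which one molecule becomes another, the largest with 26 non-hydrogen atoms, the middle one of the corrections is 0.0 kcal/mol; four in five stay between -1.7 kcal/mol and +2.8 kcal/mol; for any such step of a class not counted here the electronic reaction energy stands as the estimate; margin 2.8 kcal/mol. For the 344 steps counted in this class alone the correction has a median of -1.0 kcal/mol and spans -1.8 kcal/mol to -0.2 kcal/mol in four cases of five; this step lies inside that range. On a further step of the class the estimate of the reaction energy in free energy is its electronic reaction energy less 1.0 kcal/mol, give or take 0.8 kcal/mol, as far as that range reaches from the median; the margins told here describe the correction's spread, not the reaction energy's accuracy. On this step the coarser rule adds nothing: -14.4 kcal/mol against -16.1 kcal/mol computed, 1.7 kcal/mol apart, inside the coarser rule's margin of 2.8 kcal/mol. With the class known, -14.4 kcal/mol less 1.0 kcal/mol comes to -15.4 kcal/mol, which leaves 0.7 kcal/mol to the computed -16.1 kcal/mol, inside the class's margin of 0.8 kcal/mol; on this step the class's rule is the closer of the two.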